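`O=[S:3]1(=O)[CH2:9][C:7](C(F)F)=[CH:4][C@@H:1]1c1ccccc1>>O=[S:3]=O.FC(F)[C:7](=[CH2:9])/[CH:4]=[CH:1]/c1ccccc1`

`O=[S:3]1(=O)[CH2:9][C:7](Cl)=[CH:4][C@H:1]1c1ccccc1>>O=[S:3]=O.Cl[C:7](=[CH2:9])/[CH:4]=[CH:1]/c1ccccc1`

One class holds both reactions shown: taken from left to right as drawn, either one is a cheletropic loss of sulfur dioxide from a 3-sulfolene to a diene.

The difluoromethyl member carries a difluoromethyl group on C7, and the chloro member carries a chlorine atom there: this group is the single change between the two structures, apart from the opposite configuration drawn at C1, which does not affect the energies. The left-hand side of each reaction is one molecule, a five-membered ring of S3, C1, C4, C7 and C9. S3 bears two oxygen atoms, C1 bears a phenyl ring, and C9 is a methylene carbon. The right-hand side of each reaction is two molecules: sulfur dioxide, which contains S3, and an open chain of C9, C7, C4 and C1 with the phenyl ring on C1. The bonds change in the same way in both members. C9-S3 and C1-S3 are gone on the right-hand side, and the ring is open. C9-C7 rises to a double bond, C4-C1 rises to a double bond, and C7-C4 drops to a single bond. The varied group stands on C7 on both sides. C7 is itself an atom whose bonds change; it is bonded to C9, which has lost its bond to S3, and it lies two bonds from C1, the other carbon that has lost its bond to S3.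

The reaction energies compared are electronic ones, from the single level B3LYP-D3(BJ)/def2-SVP; reaction energies are ranked with their signs, the more negative being the lower, and not ranked at 1.0 kcal/mol or less apart; either member's reaction energy is a difference between the separate, relaxed molecules of the two sides: right-hand side less left-hand side; reactants and products keep their gas-phase structures, and the solvent model is applied to these in a single-point calculation.

In the gas phase, 5.0 kcal/mol is computed as the reaction energy of the difluoromethyl member, 2.7 kcal/mol as that of the chloro member: the chloro member is lower in reaction energy by 2.3 kcal/mol.

The difluoromethyl member's reaction energy in a conductor-like polarizable continuum model of toluene amounts to 6.3 kcal/mol, the chloro member's to 3.9 kcal/mol; the chloro member's reaction energy is the lower of the two, by 2.4 kcal/mol.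

On paper, the chloro member's reaction forwards and the difluoromethyl member's backwards add up to an exchange, whose energy is the chloro member's reaction energy less the difluoromethyl member's.

The shifts from the gas phase to the conductor-like model of toluene are +1.3 kcal/mol (the difluoromethyl member) and +1.2 kcal/mol (the chloro member); the difference between the two changes by 0.1 kcal/mol, from -2.3 kcal/mol to -2.4 kcal/mol.

For 365 pairs from 285 reactions of the class, a reaction energy shifts by 1.7 kcal/mol in the median, a difference by 0.2 kcal/mol (sizes only); eight in ten differences change by 0.5 kcal/mol at most; ranking is possible in the gas phase for 269 pairs: in the conductor-like model of toluene the ranking comes out the same in 262, opposite in none, too close to call in 7; this pair is part of that count.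

Looking ahead to the next pair of this class, the difference in the gas phase is kept as the estimate in the conductor-like model of toluene, with 0.5 kcal/mol either way covering eight cases out of ten; of the 269 ranked pairs the ranking survives in 262; for a single reaction energy the median shift is 1.7 kcal/mol, two times the difference's 0.2 kcal/mol or more; the counts compare one setting with the other and give no verdict on the continuum model.

Carried over unchanged, this pair's difference would be off by 0.1 kcal/mol, within the 0.5 kcal/mol allowed; the ranking is the same both times: the chloro member lies lower in the gas phase and in the conductor-like model of toluene.

How often such an estimate holds was counted on some computed cases of the class; for further cases it may hold less often.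

On the same geometries the more reliable ωB97M-V/def2-TZVP gives gas-phase reaction energies of +14.4 kcal/mol for the difluoromethyl member and +12.7 kcal/mol for the chloro member.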